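As drawn, the reactant `C/[C:9](O)=[C:7](\N)C[CH:4]=[O:1]` carries a carbon-carbon double bond between C9 and C7. C9 bears a methyl group and a hydroxyl group; C7 bears an amino group and a methylene group. That methylene group links C7 to the aldehyde carbon C4, whose doubly bonded partner is O1. In the product `C[C@@:9]1(O)[O:1][C@@H:4]2C[C@@:7]21N` two bonds are new: C7-C4 forms and C9-O1 forms. C9-C7 drops to a single bond, and C4-O1 drops to a single bond. The product as drawn is bicyclic: C7, the methylene carbon and C4 make up a three-membered ring, while C9, O1, C4 and C7 make up a four-membered ring that shares the C7-C4 bond with it. At the saddle point the reacting atoms form a ring of four atoms.

The saddle point and the minima on both sides of it were optimised at B3LYP-D3(BJ)/def2-SVP, and every other level enters as a single point on those geometries. Two questions are then open for this case. How high is the barrier of this ring closure? And by how many kilocalories does the number move when the level is changed while the geometries stay as they are?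

An energy needs its convention, and in what follows barriers are counted from the minimum at the reactant end of the path; unless something else is named they are given in electronic energy, in the gas phase, at B3LYP-D3(BJ)/def2-SVP.

The shifts come before the absolute values, and the levels are taken one functional after another. For M06-2X the calculation gives a plain result: in electronic energy in the gas phase, the change from B3LYP-D3(BJ)/def2-SVP to M06-2X/def2-TZVP//B3LYP-D3(BJ)/def2-SVP lowers the barrier, counted from the minimum at the reactant end of the path, by 1.5 kcal/mol. For the third level, likewise, in electronic energy in the gas phase, the change from B3LYP-D3(BJ)/def2-SVP to ωB97M-V/def2-TZVP//B3LYP-D3(BJ)/def2-SVP lowers the barrier, counted from the minimum at the reactant end of the path, by 2.6 kcal/mol.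

What is shown by these shifts concerns this one saddle point and these three levels only. As for the barriers themselves, the calculation gives the following: with the saddle point and the minima on both sides kept as optimised at B3LYP-D3(BJ)/def2-SVP, the barrier in electronic energy above the minimum at the reactant end of the path in the gas phase comes to 63.0 kcal/mol at B3LYP-D3(BJ)/def2-SVP, 61.5 kcal/mol at M06-2X/def2-TZVP and 60.4 kcal/mol at ωB97M-V/def2-TZVP.

The reaction energy remains, again level by level. For the geometry's own level the calculation gives a 30.4 kcal/mol reaction energy in electronic energy between the minima at the two ends of the path at B3LYP-D3(BJ)/def2-SVP in the gas phase. The second level yields a 22.2 kcal/mol reaction energy in electronic energy between the minima at the two ends of the path at M06-2X/def2-TZVP//B3LYP-D3(BJ)/def2-SVP in the gas phase. The third level yields a 23.1 kcal/mol reaction energy in electronic energy between the minima at the two ends of the path at ωB97M-V/def2-TZVP//B3LYP-D3(BJ)/def2-SVP in the gas phase.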